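The groups beside the moving bond come first for me. Here is the molecule: `[c:2]1([OH:9])[c:5](-[c:10]2[c:4](cc3c([cH:3]2)[C@H](C(N(C)C[C@@H]2NCCC2)=O)N(c2cc(Cl)cc(C)c2)C=N3)[CH3:8])[cH:6]ccc1F`. Around C10-C5, C3 bears a hydrogen, C4 bears a methyl group, C6 bears a hydrogen and C2 bears a hydroxy group. I trace the rest of the drawing. C10 belongs to a benzene ring fused to a six-membered ring with two nitrogens. C5 belongs to a phenol ring, and a fluorine sits on the carbon next to C2. One ring nitrogen holds another aromatic ring with a methyl group and a chlorine. An amide chain hangs from the fused ring and ends in a five-membered ring with one nitrogen. Both ends of the path carry the same drawing, and no bond forms or breaks. I keep my eyes on C10-C5. What happens here is the passage of two joined aromatic rings through a common plane. Which atoms meet on the way? Going through the plane brings C4 past C6 and C3 past C2. Both geometries and energies rest on a neural network potential named OrbMol v2.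

Seeing only the drawing and the motion, the forecaster judged this a doubly ortho-substituted biaryl that was not heavily locked, with one real group on each ring. It took the edge where the methyl on C4 met H6 as the costly one, since the methyl hydrogens, H8 among them, had to splay while the ring bonds bent outward. It rated the other edge as much cheaper, reasoning that the hydroxyl hydrogen would lean toward the neighbouring fluorine and leave a lone pair on O9 facing H3, a weak attraction that offset part of the strain. It pictured the top as distorted, with the rings bowed and the central bond stretched, rather than truly planar. It treated the amidine ring and the amide side chain as remote, at most a slight buttress near C3. It then built its barrier from the loss of the ideal twist plus the strain of these contacts. For the start it pictured a strong twist that stopped short of perpendicular, with conjugation pulling the rings slightly away from that limit.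

Now I set that forecast beside the calculation. The potential stands in for ωB97M-V in def2-TZVPD. I start with the energy. The scale is gas-phase electronic energy, from the first minimum. How tall is the barrier? The path crosses a saddle point 10.6 kcal/mol above the start. The path started from one initial conformer. The guess for the barrier, 7.5 kcal/mol, lay 3.1 kcal/mol too low. The end lies at 0.5 kcal/mol against the start, which counts as level. Next I check the twist. At the outset the angle between the two ring planes is about 60°, at the top 0°, at the finish about 55°. On the twist at the start the forecaster offered 68°, which is about 8° too wide. I keep the labels straight: H8 sits on the methyl group at C4, H6 on C6, H3 on C3, and O9 on C2. On the edge where C4 faces C6, the closest contact at the top is H8···H6 at 1.91 Å. Where C3 passes C2, the nearest approach is H3···O9 at 1.93 Å. Then I read the ring frame. At the outset C10-C5 is 1.49 Å, at the top 1.51 Å, at the finish 1.49 Å. At the top the angle C4-C10-C5 comes to 125°; it is 121° at the outset and 122° at the finish. At the top the dihedral angle C4-C10-C5-C2 comes to -179°. By this dihedral and the angle between the ring planes, the top is essentially planar, so the guess of a non-planar top did not hold. I end on one limit. Only this passage was computed, not the one that brings C4 past C2.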